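A bromine and a silyl group sit on neighbouring carbons of a five-membered ring: `Br[C:1]1=[CH:5][CH:3]=[CH:2][C@@H:7]1[SiH3:6]>>Br[C:1]1=[CH:7][C@@H:2]([SiH3:6])[CH:3]=[CH:5]1`. The step drawn here, read from left to right, is a [1,5]-sigmatropic shift of a silyl group around a cyclopentadiene ring.

Take the reactant ring atom by atom. C7 is the one saturated ring carbon and a stereocentre as drawn; it carries a hydrogen and the silyl group, whose silicon is Si6 with its three hydrogens. The ring neighbours of C7 are C1 and C2. C1 carries the bromine and has its double bond to C5. C2 carries a hydrogen and has its double bond to C3. C5 and C3 each carry a hydrogen, and the single bond C3-C5 links the two double bonds, so the ring holds a conjugated diene with C7 closing the loop.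

The silyl group changes carbon within the ring: Si6-C7 breaks and Si6-C2 forms. That places silicon on the neighbour of C7 that bears no bromine. The double bonds shift as well. C7-C1 rises to a double bond, and C3-C5 rises to a double bond. C2-C3 drops to a single bond, and C5-C1 drops to a single bond. The bromine stays on C1 throughout, and every ring hydrogen stays on its carbon.

New in the product are the silicon-carbon bond at C2 and the double bonds C7-C1 and C3-C5. C2 is now the saturated ring carbon and the stereocentre, bearing a hydrogen and the silyl group. C7 keeps its hydrogen and stands between the bromine carbon C1 and the silyl carbon C2.

Counted from the reactant at its lowest located minimum: electronic energies, gas phase, geometries from B3LYP-D3(BJ)/def2-SVP throughout. The barrier of this step: 15.0 kcal/mol at B3LYP-D3(BJ)/def2-SVP; 13.2 kcal/mol at ωB97M-V/def2-TZVP; the move, -1.8 kcal/mol. In its class, 212 steps computed alike, the same change comes to -1.7 kcal/mol in the median and to between -2.6 kcal/mol and -1.3 kcal/mol in eight of ten: this step lies inside that span. For a next step of this class computed alike: add the class's median to the barrier at B3LYP-D3(BJ)/def2-SVP and allow for 0.9 kcal/mol: so near the sum came to the barrier at ωB97M-V/def2-TZVP in eight of ten or more of these steps. For this step too the sum came within the allowance: 13.3 kcal/mol, 0.1 kcal/mol from its barrier at ωB97M-V/def2-TZVP.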